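Student: How can one saddle point carry several barriers, and what is "the barrier" of this reaction?

Tutor: Let us begin with the drawing: `FC(F)(F)/[CH:9]=[CH:1]/[CH:5]=[CH2:7].C[C:3](C(=O)C(F)(F)F)=[CH2:4]>>C[C@@:3]1(C(=O)C(F)(F)F)[C@@H:9](C(F)(F)F)[CH:1]=[CH:5][CH2:7][CH2:4]1`. C9 carries a trifluoromethyl group, and C7 at the other end of the diene is a methylene end. C1 and C5 between them carry only hydrogen. On the partner, C3 carries a methyl group and the trifluoroacetyl group, and C4 is a methylene end. Two bonds form, C7-C4 and C9-C3, and these close a ring of six atoms. C5-C1 rises to a double bond. C7-C5, C1-C9 and C4-C3 drop to single bonds. The step drawn here, read from left to right, is a Diels-Alder reaction. The saddle point on this path is exo, and s-cis at the carbonyl group on C3.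

How high does this saddle point stand above the separated molecules? And how does that height move from one kind of energy to another, from one level to another, and into a medium?

Here the level is ωB97M-V/def2-TZVP//B3LYP-D3(BJ)/def2-SVP in the gas phase, energies are told in electronic energy and a barrier is measured from the separated molecules, save where something else is named. The calculation finds a barrier of 19.5 kcal/mol at ωB97M-V/def2-TZVP//B3LYP-D3(BJ)/def2-SVP in the gas phase, in electronic energy, above the separated molecules for this saddle point.

Now take the kinds of energy in turn. With zero-point energy comes a barrier of 21.2 kcal/mol at ωB97M-V/def2-TZVP//B3LYP-D3(BJ)/def2-SVP in the gas phase, in electronic energy with zero-point energy, above the separated molecules. The enthalpy of activation is the heat content of the saddle point minus that of the separated molecules, with zero-point and thermal motion included. For enthalpy the figure is a barrier of 20.5 kcal/mol at ωB97M-V/def2-TZVP//B3LYP-D3(BJ)/def2-SVP in the gas phase, in enthalpy, above the separated molecules. Free energy brings a barrier of 35.3 kcal/mol at ωB97M-V/def2-TZVP//B3LYP-D3(BJ)/def2-SVP in the gas phase, in free energy (harmonic, 1 atm), above the separated molecules. The treatment of low modes brings in a barrier of 36.1 kcal/mol at ωB97M-V/def2-TZVP//B3LYP-D3(BJ)/def2-SVP in the gas phase, in free energy (low modes after Grimme, 1 atm), above the separated molecules. The other standard state brings a barrier of 34.2 kcal/mol at ωB97M-V/def2-TZVP//B3LYP-D3(BJ)/def2-SVP in the gas phase, in free energy (low modes after Grimme, 1 M), above the separated molecules. For the harmonic treatment, that standard state brings a barrier of 33.4 kcal/mol at ωB97M-V/def2-TZVP//B3LYP-D3(BJ)/def2-SVP in the gas phase, in free energy (harmonic, 1 M), above the separated molecules.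

Next, hold the structures still and change the method. Keeping the structures of the saddle point and of the minima on both sides as B3LYP-D3(BJ)/def2-SVP gave them, the barrier in electronic energy above the separated molecules in the gas phase is 10.5 kcal/mol at B3LYP-D3(BJ)/def2-SVP, 21.5 kcal/mol at B3LYP/6-31G(d), 9.3 kcal/mol at PBE0-D3(BJ)/def2-SVP, 14.4 kcal/mol at PBE0-D3(BJ)/def2-TZVP and 19.5 kcal/mol at ωB97M-V/def2-TZVP. Each comparison can now be read against the level that produced the geometries. In the first comparison, from B3LYP-D3(BJ)/def2-SVP to B3LYP/6-31G(d)//B3LYP-D3(BJ)/def2-SVP the barrier, counted from the separated molecules, rises by 11.0 kcal/mol; both barriers are in electronic energy in the gas phase. In the second, from B3LYP-D3(BJ)/def2-SVP to PBE0-D3(BJ)/def2-SVP//B3LYP-D3(BJ)/def2-SVP the barrier, counted from the separated molecules, falls by 1.2 kcal/mol; both barriers are in electronic energy in the gas phase. In the third, from B3LYP-D3(BJ)/def2-SVP to PBE0-D3(BJ)/def2-TZVP//B3LYP-D3(BJ)/def2-SVP the barrier, counted from the separated molecules, rises by 3.9 kcal/mol; both barriers are in electronic energy in the gas phase.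

Last comes the surrounding medium, in four continuum treatments. The barrier, counted from the separated molecules, moves by 0.3 kcal/mol on the way from the gas phase into a conductor-like polarizable continuum model of acetonitrile, at B3LYP-D3(BJ)/def2-SVP, in electronic energy: the two values count as about the same. In the second treatment, the barrier, counted from the separated molecules, moves by 0.9 kcal/mol on the way from the gas phase into the SMD (solvation model based on density) continuum model of acetonitrile, at B3LYP-D3(BJ)/def2-SVP, in electronic energy: the two values count as about the same. In the third, the barrier, counted from the separated molecules, moves by 0.1 kcal/mol on the way from the gas phase into a conductor-like polarizable continuum model of toluene, at B3LYP-D3(BJ)/def2-SVP, in electronic energy: the two values count as about the same. In the fourth, the barrier, counted from the separated molecules, moves by 0.0 kcal/mol on the way from the gas phase into the SMD (solvation model based on density) continuum model of toluene, at B3LYP-D3(BJ)/def2-SVP, in electronic energy: the two values count as about the same.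

Where does the step lead? The step shows a -32.8 kcal/mol reaction energy at B3LYP-D3(BJ)/def2-SVP in the gas phase, in electronic energy, between the minima at the two ends of the path. It also shows a -36.2 kcal/mol reaction energy at ωB97M-V/def2-TZVP//B3LYP-D3(BJ)/def2-SVP in the gas phase, in electronic energy, between the minima at the two ends of the path.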